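Which bonds change when the two molecules of `[H]/N=N\N=[C:3]=[O:1].[H][H]>>[H]/N=N\N=[CH:3]\[OH:1]` react? The ring of atoms in which the bonds change at the saddle point has four members: C3, O1, Ha and Hb. The class of this step gathers steps that start from two molecules, drawn from a public data set and recomputed at one level, in each of which, as here, a carbon-hydrogen bond forms, a hydrogen-oxygen bond forms, a hydrogen-hydrogen bond breaks and a carbon-oxygen double bond becomes a single bond. Of a structure only the changing bonds, and which of them have an atom in common, decide on membership; 9 non-hydrogen atoms is the largest member's size. One partner is `[H]/N=N\N=[C:3]=[O:1]`, an open chain of three nitrogen atoms that ends in a carbon and an oxygen. Its terminal nitrogen bears the one hydrogen of the molecule and is doubly bonded to the central nitrogen. The central nitrogen is singly bonded to the third nitrogen, and that nitrogen is doubly bonded to C3. C3 also carries a double bond to O1, the end of the chain, and neither C3 nor O1 bears a hydrogen. The other partner, `[H][H]`, is a hydrogen molecule, the atoms Ha and Hb joined by one bond. Ha-Hb breaks, C3-Hb forms, O1-Ha forms, and C3-O1 drops to a single bond. In the product `[H]/N=N\N=[CH:3]\[OH:1]`, C3 bears a hydrogen, a hydroxyl group and its double bond to nitrogen. B3LYP-D3(BJ)/def2-SVP, gas phase, for energies, geometries and harmonic frequencies alike; in this class two molecules meet at the saddle point, and both barriers count from the separated molecules. At absolute zero the vibrations still hold energy, the zero-point energy; its change up to the saddle point corrects the electronic barrier. In electronic energy the barrier is 63.5 kcal/mol, with zero-point energy 65.5 kcal/mol: this step's correction comes to +2.0 kcal/mol. Among 44 steps of this class the correction runs from +1.1 kcal/mol to +3.0 kcal/mol in four cases of five, with +1.8 kcal/mol as its median; the step told here lies inside that range. On a further step of the class add 1.8 kcal/mol to the electronic barrier and keep a margin of 1.2 kcal/mol: that held in at least four of five counted steps. The rule's answer for this step is 65.3 kcal/mol, the calculated barrier 65.5 kcal/mol; they part by 0.2 kcal/mol: inside the margin.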